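Faced with `C(=C(/C)C(O)=O)/CC[C@](C)([CH:1]=[CH2:7])O.Fc1ccc(cc1)[C:8]#[N+:5][O-:9]>>OC(/C(C)=C/CC[C@]([C@@H:1]1[CH2:7][C:8](c2ccc(cc2)F)=[N:5][O:9]1)(O)C)=O`, the forecaster pictured both new bonds developing in one step, but unequally. This is a cycloaddition of a nitrile oxide to a terminal alkene. On the drawing, C1 and C7 are the two carbons of the vinyl group of the substrate, and C1 is joined to the carbon that bears the hydroxyl and methyl groups. The fluorophenyl ring sits on C8. In the product C7 is bonded to C8 and C1 is bonded to O9. The alkene next to the acid group appears unchanged on both sides. The forecaster saw the structures, the bonds that change, the method and what was asked, but no number.

The forecaster reasoned that C7-C8 should be the shorter of the new bonds because C7 was unhindered and C8 was the better site for early overlap. It reasoned that C1-O9 should be the longer because C1 carried a large tertiary carbinol group and oxygen would bond at a longer distance. The forecaster judged that the fluorine would change little, since its effects should largely offset each other. The forecaster expected little electronic effect from the hydroxyl-bearing carbon as well. It reasoned that a simple nitrile oxide meeting an unactivated alkene should be the yardstick, and that bending the linear dipole would be offset by early bond formation. In the gas phase, attraction between the aryl ring and the substrate should pull the barrier down. The neighbouring hydroxyl group should pull it down further by donating to the negative charge developing on O9, and the long chain might add some contact. The forecaster concluded that the barrier should land slightly below that of the bare reaction.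

Structures and energies were obtained with a neural network potential named OrbMol v2. The potential was built to copy ωB97M-V with def2-TZVPD. Geometries and energies both carry a correction from a small network trained on similar steps at the potential's target DFT level. Barriers count from the isolated molecules, as gas-phase electronic energy.

A chemist planning this step wants the height of it and the shape at the top. The step costs an 11.7 kcal/mol barrier, and the blind forecast of 9.0 kcal/mol for the barrier lay 2.7 kcal/mol too low. Beside the barrier stands a reaction energy that comes to -57.1 kcal/mol between the separate, relaxed molecules of the two sides. The path was traced from a single initial conformer.

Now the shape. GFN2-xTB provided charges and Wiberg bond orders. The optimised structure has C7-C1 with a bond order of 1.70 in the transition structure, C8-N5 with a bond order of 2.06 and N5-O9 with a bond order of 1.39. Between the two molecules, the substrate has given up electron density at the saddle point, and the fluorophenyl nitrile oxide has taken up electron density at the saddle point.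

Next, the new carbon-carbon bond. For scale, the finished ring shows C7-C8 at 1.50 Å in the path's last minimum. The saddle point has C7-C8 with a bond order of 0.26. Its geometry shows C7-C8 measuring 2.18 Å at the saddle point, and the guess of 2.22 Å for C7-C8 was 0.04 Å too long.

That leaves the carbon-oxygen bond. The finished ring has C1-O9 at 1.45 Å in the path's last minimum. At the saddle point the computation shows C1-O9 with a bond order of 0.18 at the saddle point. The same structure gives C1-O9 measuring 2.30 Å at the transition state. The guess of 2.40 Å for C1-O9 was 0.10 Å too long.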